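`CC(=O)c1cc[c:6]([C:1]([N-:9][O:5][C:7](C)=O)=[O:8])cc1`

Student: How does this anion come apart, and when does each of its bonds move?

Tutor: Let us take it slowly, and begin with the bonds that have to be made and broken. C6-N9 has to form, while C6-C1 and N9-O5 have to break. Here is the step as drawn: `CC(=O)c1cc[c:6]([C:1]([N-:9][O:5][C:7](C)=O)=[O:8])cc1>>C[C:7](=O)[O-:5].CC(=O)c1cc[c:6]([N:9]=[C:1]=[O:8])cc1`. The step drawn here, read from left to right, is a Lossen rearrangement of an O-acyl hydroxamate anion to an isocyanate and a carboxylate ion.

Now read the left side of it. N9 carries the negative charge and has two neighbours, C1 and O5. C1 is the carbonyl carbon, double-bonded to O8 and joined to the ring at C6. O5 belongs to the acetate part, bonded to the carbonyl carbon C7. The ring also carries an acetyl group, para to C6. On the right side, C6 stands on N9, C1-N9 rises to a double bond, O8 stays on C1, and O5 stays on C7 in the carboxylate ion. So the ring moves from C1 to N9, and O5 leaves N9.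

To follow that along the path we need the calculation, and two conventions for reading it. Bond orders are Wiberg bond orders in the IAO basis and charges are IAO charges. Unless something else is named, an energy here is an electronic energy at B3LYP-D3(BJ)/ma-def2-SVP (with p functions on hydrogen) in a conductor-like polarizable continuum model of water, and a barrier is counted from the minimum at the reactant end of the path; the geometries were optimised in that medium too.

Look along the path at C6, N9 and O5. 1% into the stretch of the path in which the bonds change, the electronic energy at B3LYP-D3(BJ)/ma-def2-SVP (with p functions on hydrogen) in a conductor-like polarizable continuum model of water stands at 7.9 kcal/mol above the minimum at the reactant end of the path; C6-N9 is 2.32 Å long (bond order 0.03), C6-C1 is 1.54 Å long (0.91), N9-O5 is 1.55 Å long (0.85).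

How high is the barrier on this path? The calculation gives a 27.9 kcal/mol barrier in electronic energy above the minimum at the reactant end of the path at B3LYP-D3(BJ)/ma-def2-SVP (with p functions on hydrogen) in a conductor-like polarizable continuum model of water. Beside it stands a 31.6 kcal/mol barrier in electronic energy above the minimum at the reactant end of the path at ωB97M-V/def2-TZVP//B3LYP-D3(BJ)/ma-def2-SVP (with p functions on hydrogen) in a conductor-like polarizable continuum model of water.

And where on the path does the transition state lie? The transition state comes at 41% of the stretch of the path in which the bonds change. Judged by how far the bond changes have come at the transition state, 47% on average (under 40% early, over 60% late), the transition state is central; the per cent of the stretch says where it lies on the way, which is another measure.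

At the transition state itself, how does N9-O5 stand beside the other two bonds? At the transition state, C6-N9 is less advanced than N9-O5, and at the transition state, C6-C1 is less advanced than N9-O5.

Do the bonds change together or one after the other? Along the path C6-N9 lags behind N9-O5, and along the path N9-O5 changes before C6-C1. The path has a single stage.

And where is each of the three half changed? N9-O5 is half changed at 31% of the stretch of the path in which the bonds change; C6-N9 is half changed at 51% of that stretch; C6-C1 is half changed at 51% of that stretch.

Now return to C6, N9 and O5, this time near the close of the stretch. 98% into the stretch of the path in which the bonds change, the electronic energy at B3LYP-D3(BJ)/ma-def2-SVP (with p functions on hydrogen) in a conductor-like polarizable continuum model of water stands at 13.8 kcal/mol below the minimum at the reactant end of the path; C6-N9 is 1.43 Å long (bond order 0.97), C6-C1 is 2.12 Å long (0.05), N9-O5 is 2.67 Å long (0.01). At 98% of that stretch the path is not yet at its end: the energy there lies 21.7 kcal/mol above the minimum at the product end of the path. The step carries a reaction energy of -35.5 kcal/mol in electronic energy between the minima at the two ends of the path at B3LYP-D3(BJ)/ma-def2-SVP (with p functions on hydrogen) in a conductor-like polarizable continuum model of water.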